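`CC[C:6](=[O:4])[C:8]1=[C:2]([CH3:9])CCCC1>>CC/[C:6]([OH:4])=[C:8]1\CCCC[C:2]1=[CH2:9]`

`C1CC[C:8]([CH:6]=[O:4])=[C:2]([CH3:9])C1>>C1CC/[C:8](=[CH:6]/[OH:4])[C:2](=[CH2:9])C1`

Each of the two reactions drawn here, read from left to right, is a [1,5] sigmatropic shift of hydrogen from a methyl group, cis to the carbonyl group, to the oxygen of an enone or enal, giving a dienol.

One group separates the two reactants: C6, the carbonyl carbon, bears an ethyl group in the ethyl member and a hydrogen atom in the hydrogen member. Each reactant is built on a six-membered carbon ring that holds the C2-C8 double bond and four methylene groups. C8 carries the carbonyl group, in which C6 is double-bonded to O4; the ethyl member starts from an enone and the hydrogen member from an enal. C2 carries the methyl group, whose carbon is C9 and which includes H9. In both reactions the H9-C9 bond breaks and the H9-O4 bond forms. Along the chain of atoms between C9 and O4, C9-C2 rises to a double bond, C2-C8 drops to a single bond, C8-C6 rises to a double bond, and C6-O4 drops to a single bond. The changed group stands on C6, an atom of that chain which forms and breaks no bond as drawn; C6 is directly bonded to O4, the atom that receives H9. The products are dienols: C9 is a methylene end on C2, C8 is double-bonded to C6, and O4 and H9 make up a hydroxyl group on C6, which still bears the ethyl group or the hydrogen atom.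

A gap is called only where it is larger than 1.0 kcal/mol; for either member a barrier is the height above the reactant at its lowest located minimum; the numbers compared are electronic energies in the gas phase; both levels use one set of geometries, optimised at B3LYP-D3(BJ)/def2-SVP.

For the ethyl member the barrier at B3LYP-D3(BJ)/def2-SVP is 28.2 kcal/mol, for the hydrogen member it is 30.2 kcal/mol: the two lie 2.0 kcal/mol apart, and the ethyl member has the lower barrier.

At ωB97M-V/def2-TZVP the calculation gives 31.3 kcal/mol for the ethyl member and 33.2 kcal/mol for the hydrogen member: the ethyl member has the lower barrier, by 1.9 kcal/mol.

The change from B3LYP-D3(BJ)/def2-SVP to ωB97M-V/def2-TZVP moves the ethyl member's barrier by +3.1 kcal/mol and the hydrogen member's by +3.0 kcal/mol: the gap (the hydrogen member's barrier less the ethyl member's) goes from +2.0 kcal/mol to +1.9 kcal/mol and so moves by 0.1 kcal/mol.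

Taking the counted pairs of the class together, 199 pairs of 138 reactions, a barrier's move has a median size of 3.0 kcal/mol, a gap's move one of 0.3 kcal/mol, and eight of ten gaps move by no more than 0.8 kcal/mol; of the 77 pairs with a called gap at B3LYP-D3(BJ)/def2-SVP the order is the same at ωB97M-V/def2-TZVP for 51, the other way round for none and too close to call for 26; this pair is one of those counted.

When a further pair of the class is taken up, the gap at ωB97M-V/def2-TZVP is usually found within 0.8 kcal/mol of the gap at B3LYP-D3(BJ)/def2-SVP; a single barrier is another matter: its median move, 3.0 kcal/mol, is at least twice the gap's, 0.3 kcal/mol; these numbers leave aside how near either level comes to the truth.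

With 0.1 kcal/mol, the move of this pair's gap lies within the allowance of 0.8 kcal/mol; the order of the two holds, with the ethyl member the lower at B3LYP-D3(BJ)/def2-SVP as at ωB97M-V/def2-TZVP.

How often such an estimate holds was counted on some computed cases of the class; for further cases it may hold less often.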